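The reactant end of the path holds two partners, `O=C(c1cccc([C:8]#[N+:1][S-:3])c1)C(F)(F)F` and `CO[CH:6]=[CH2:7]`, and the product drawn for this step is `CO[C@H:6]1[C:8](c2cccc(C(=O)C(F)(F)F)c2)=[N:1][S:3][CH2:7]1`. In the sulfur-bearing partner, C8 is triply bonded to N1 and N1 is singly bonded to S3; N1 carries a formal positive charge and S3 a formal negative charge. C8 stands on a benzene ring, and that ring carries, meta to C8, a ketone group whose carbonyl carbon bears a trifluoromethyl group. In the other partner, C6 carries a methoxy group and is doubly bonded to C7, a methylene end.

As drawn, from left to right, this step is a 1,3-dipolar cycloaddition of a nitrile sulfide to an alkene.

Two bonds form as drawn, C8-C6 and S3-C7. Each partner brings a pair of reacting ends: C8 and S3 on one side, C6 and C7 on the other. N1 stands between C8 and S3 and gains no bond to the other partner. C8-N1 is drawn triple in the reactant and double in the product, where N1 and S3 carry no formal charge. C6-C7 drops to a single bond. The new ring runs C6, C8, N1, S3, C7 and back to C6. The product has a five-membered ring. In that ring, C8 bears the aryl group, C6 bears the methoxy group, and C7 is a methylene group bonded to S3. The ketone group and the trifluoromethyl group are drawn alike on both sides.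

Unless something else is named, an energy here is an electronic energy at B3LYP-D3(BJ)/def2-SVP in the gas phase, and a barrier is counted from the complex of the two partners. The bond orders are of Wiberg's kind, in the IAO basis and the charges are IAO charges. Along the path, the atom pairs to watch are C8 with C6 and S3 with C7. 1% into the stretch of the path in which the bonds change, the electronic energy at B3LYP-D3(BJ)/def2-SVP in the gas phase stands at 8.8 kcal/mol above the complex of the two partners; C8-C6 is 2.63 Å long (bond order 0.05), S3-C7 is 2.97 Å long (0.05).

Where does the transition state lie? The transition state comes at 38% of the stretch of the path in which the bonds change. How far have the bond changes come there? Judged by how far the bond changes have come, the transition state is early. What do the pairs C8-C6 and S3-C7 show at the saddle point? 38% into the stretch of the path in which the bonds change, the electronic energy at B3LYP-D3(BJ)/def2-SVP in the gas phase stands at 16.4 kcal/mol above the complex of the two partners; C8-C6 is 2.20 Å long (bond order 0.32), S3-C7 is 2.67 Å long (0.29). The point at 38% of that stretch is not the path's end: its energy stands 48.5 kcal/mol above the minimum at the product end of the path. The path shows a reaction energy in electronic energy between the minima at the two ends of the path at B3LYP-D3(BJ)/def2-SVP in the gas phase that comes to -32.1 kcal/mol.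

How high is the barrier that the two partners must cross? The path carries a barrier in electronic energy above the complex of the two partners at B3LYP-D3(BJ)/def2-SVP in the gas phase that comes to 16.4 kcal/mol. Right beside it stands a barrier in electronic energy above the complex of the two partners at ωB97M-V/def2-TZVP//B3LYP-D3(BJ)/def2-SVP in the gas phase that comes to 18.9 kcal/mol. The path runs in one stage. This step's reaction energy is better taken from ωB97M-V/def2-TZVP, which on the same geometries gives -42.7 kcal/mol.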